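`CC[N:4]=[N+:9]=[N-:3].C1COC(C[C:7]#[CH:8])O1>>CC[n:4]1[n:9][n:3][c:7](CC2OCCO2)[cH:8]1`

`CC[N:4]=[N+:9]=[N-:3].COC(=O)CC[C:7]#[CH:8]>>CC[n:4]1[n:9][n:3][c:7](CCC(=O)OC)[cH:8]1`

Read from left to right, both reactions drawn here are of one class: each is a 1,3-dipolar cycloaddition of an azide to an alkyne.

The single change sits in the side chain of the alkyne: a methylene hangs on C7 in both reactions, and the group on that methylene is a 1,3-dioxolan-2-yl ring in the 1,3-dioxolan-2-yl member and a (methoxycarbonyl)methyl chain in the (methoxycarbonyl)methyl member. The ring is a five-membered cyclic acetal, joined through the carbon between its two oxygens; the chain is a methylene carrying a methyl ester. The changed group therefore sits one methylene away from C7, a reacting atom. The azide partner is ethyl azide in both members: N4 carries the ethyl group, N9 stands in the middle and N3 is the free end. The alkyne is terminal, with the hydrogen on C8. Two bonds form, N4-C8 and N3-C7, and no bond breaks outright: N4-N9, N9-N3 and C8-C7 all stay on as ring bonds. Each product is a triazole whose five-membered ring is made of N4, N9, N3, C7 and C8, with the ethyl group on N4, a hydrogen on C8 and the side chain on C7.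

Which barrier is the lower is said only for gaps over 1.0 kcal/mol; the barriers are given at B3LYP-D3(BJ)/def2-SVP, in the gas phase, all of them; each structure is optimised at B3LYP-D3(BJ)/def2-SVP, and the harmonic frequencies are computed on it at the same level; both members' barriers are counted from the separated molecules; the free energies are for 298.15 K, each molecule taken as an ideal gas at 1 atm; at the saddle point the two molecules move as one: of two molecules' translation and rotation only one molecule's is left, and the free energy counts that loss where the electronic energy does not.

In electronic energy the calculation gives 14.7 kcal/mol for the 1,3-dioxolan-2-yl member and 12.8 kcal/mol for the (methoxycarbonyl)methyl member: the (methoxycarbonyl)methyl member has the lower barrier, by 1.9 kcal/mol.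

In free energy, the 1,3-dioxolan-2-yl member has a barrier of 25.5 kcal/mol and the (methoxycarbonyl)methyl member one of 27.5 kcal/mol: the 1,3-dioxolan-2-yl member has the lower barrier, by 2.0 kcal/mol.

The change from electronic energy to free energy moves the 1,3-dioxolan-2-yl member's barrier by +10.8 kcal/mol and the (methoxycarbonyl)methyl member's by +14.7 kcal/mol; taken as the (methoxycarbonyl)methyl member's barrier less the 1,3-dioxolan-2-yl member's, the gap is -1.9 kcal/mol in electronic energy and +2.0 kcal/mol in free energy, a move of 3.9 kcal/mol.

With 420 pairs of 327 reactions of this class counted, a barrier's move has a median size of 12.5 kcal/mol, a gap's move one of 0.5 kcal/mol, and eight of ten gaps move by no more than 1.0 kcal/mol; the order that is called in electronic energy, in 226 pairs, stands in free energy in 165, is turned round in 3 and is too close to call in 58; this pair is among those counted.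

With a further pair of the class in view, the estimate of the gap in free energy is the gap in electronic energy, to within 1.0 kcal/mol in eight cases of ten; against a gap's 0.5 kcal/mol, a barrier's own median move is 12.5 kcal/mol: twice as much or more; what is counted is what the change of the kind of energy does to a pair's gap, not the error of the harmonic treatment.

With 3.9 kcal/mol, the move of this pair's gap lies beyond the allowance of 1.0 kcal/mol; the pair's order turns: the (methoxycarbonyl)methyl member has the lower barrier in electronic energy, the 1,3-dioxolan-2-yl member in free energy.

How often such an estimate holds was counted on some computed cases of the class; for further cases it may hold less often.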